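The forecaster saw the structures, the bonds that change and the question asked; it saw no number of the calculation. The step as drawn is `c1(ccc(cc1)O)C(c1c(O)c([C@@H]2O[C@@H]([C@@H](O)[C@@H]([C@H]2OC(c2ccc(O)cc2)=O)O)CO)[c:4]([cH:6][c:8]1O)OC)=O.[CH3:2]>>O[C@H]1[C@H](O)[C@@H](OC(c2ccc(cc2)O)=O)[C@H](C2[C:4]([C@@H:6]([CH3:2])[C:8](O)=C(C=2O)C(c2ccc(O)cc2)=O)OC)O[C@@H]1CO`. The change drawn is an addition of a small carbon radical to a carbon of a six-membered aromatic ring.

The new bond C6-C2 joins the methyl carbon C2 to the ring carbon C6, which bears a hydrogen in the reactant and sits between C4 and C8. C4 carries the methoxy group and C8 a hydroxyl group. The substrate also has a sugar ring on the carbon next to C4 and a ketone on the carbon next to C8. In the drawn product C4-C6 and C6-C8 each drop to a single bond, and C4 carries the unpaired electron.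

The forecaster pictured an adduct with the unpaired electron spread over C4, C8 and the para carbon. It reasoned that the oxygen groups on these positions would give the radical modest stabilisation. The forecaster argued that the new carbon-carbon bond would partly repay the loss of the aromatic ring. The ketone should lower the electron density of the ring a little, and the forecaster thought this would suit a slightly nucleophilic methyl radical. The forecaster judged that C6 would offer small resistance as the one ring carbon bearing only hydrogen. The forecaster reasoned that the polarisable substrate and the stabilised adduct should put the barrier slightly below that of methyl addition to a simple benzene ring. Long-range attraction between the radical and the large molecule might help too. An exothermic radical addition should have an early transition state, with a forming bond C6-C2 much longer than its final length.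

Energies and geometries stem from OrbMol v2 (a neural network potential). Numbers mean gas-phase electronic energy, measured from the isolated molecules.

Overall the addition comes with a reaction energy of -14.8 kcal/mol, between the separated, relaxed molecules of both sides. For its barrier the computation yields a 7.5 kcal/mol barrier. The blind guess of 7.0 kcal/mol for the barrier turned out 0.5 kcal/mol too low. One starting conformer underlies the barrier.

The ring bonds at C6 come next. The reactant has C4-C6 of length 1.38 Å at the start of the path and C6-C8 at 1.39 Å at the start of the path. The transition state shows C4-C6 at 1.41 Å at the transition state and C6-C8 at 1.42 Å at the saddle. The optimised product has C4-C6 measuring 1.50 Å at the product end, C6-C8 at 1.50 Å at the product end of the path and C6-C2 at 1.54 Å at the end of the path. The new bond itself appears in the transition state with C6-C2 of length 2.16 Å in the transition state. The forecast of 2.31 Å for C6-C2 ended up 0.15 Å too long. The potential was built to copy ωB97M-V with def2-TZVPD. The energy of the separated reactants was raised by four tenths of a kcal/mol, to agree with DFT on related steps.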